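`C[C@H](c1ccc(Br)cc1)[CH:2]=[O+:4][BH3-:3]`

Start with the drawing. Carbon C2 carries one hydrogen and a double bond to O4. The carbon next to C2 bears a methyl group and a bromophenyl ring. O4 carries a formal positive charge and is bound to B3, which carries a formal negative charge and three hydrogens, one of them H3. As drawn, the reaction is `C[C@H](c1ccc(Br)cc1)[CH:2]=[O+:4][BH3-:3]>>C[C@H](c1ccc(Br)cc1)[CH2:2][O:4][BH2:3]`.

As drawn, from left to right, this step is a hydride shift from boron to carbon in the Lewis adduct of a borane and a carbonyl compound.

Reading the drawing, H3-C2 forms, B3-H3 breaks and C2-O4 drops to a single bond in the same step.

The forecaster reasoned that the anionic boron would be hydridic and that the carbon would be cationic in character. It reasoned that the boron already tethered to oxygen left the geometry preorganized. The forecaster concluded that the shift should be intrinsically easy, with a low barrier. For the step as a whole, the forecaster pictured a trade. A weak boron-hydrogen bond and a charge-separated adduct would give way to a strong carbon-hydrogen bond, a carbon-oxygen single bond and a neutral boron with oxygen lone-pair donation. The forecaster concluded that this trade should release a great deal of energy.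

How high is the climb, then? Barriers are counted from the reactant at its lowest located minimum; unless something else is named they are given in electronic energy, in the gas phase, at ωB97M-V/def2-TZVP//B3LYP-D3(BJ)/def2-SVP. The calculation places the saddle point at a 14.6 kcal/mol barrier in electronic energy above the reactant at its lowest located minimum at ωB97M-V/def2-TZVP//B3LYP-D3(BJ)/def2-SVP in the gas phase. On the height of the climb, the blind forecast of 7.0 kcal/mol for the barrier in electronic energy above the reactant at its lowest located minimum at ωB97M-V/def2-TZVP//B3LYP-D3(BJ)/def2-SVP in the gas phase came out 7.6 kcal/mol too low.

That figure is one of several for the same saddle point. Zero-point energy comes in next, with a 13.7 kcal/mol barrier in electronic energy with zero-point energy above the reactant at its lowest located minimum at ωB97M-V/def2-TZVP//B3LYP-D3(BJ)/def2-SVP in the gas phase. The enthalpy of activation is the heat content of the saddle point minus that of the reactant, with zero-point and thermal energy counted in both. Its value here is a 13.4 kcal/mol barrier in enthalpy above the reactant at its lowest located minimum at ωB97M-V/def2-TZVP//B3LYP-D3(BJ)/def2-SVP in the gas phase. Free energy then gives a 14.1 kcal/mol barrier in free energy (harmonic, 1 atm) above the reactant at its lowest located minimum at ωB97M-V/def2-TZVP//B3LYP-D3(BJ)/def2-SVP in the gas phase. The treatment of the low modes gives a 14.1 kcal/mol barrier in free energy (low modes after Grimme, 1 atm) above the reactant at its lowest located minimum at ωB97M-V/def2-TZVP//B3LYP-D3(BJ)/def2-SVP in the gas phase. The standard state enters with a 14.1 kcal/mol barrier in free energy (harmonic, 1 M) above the reactant at its lowest located minimum at ωB97M-V/def2-TZVP//B3LYP-D3(BJ)/def2-SVP in the gas phase and a 14.1 kcal/mol barrier in free energy (low modes after Grimme, 1 M) above the reactant at its lowest located minimum at ωB97M-V/def2-TZVP//B3LYP-D3(BJ)/def2-SVP in the gas phase.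

Now the same geometries under other levels. The barrier in electronic energy above the reactant at its lowest located minimum in the gas phase, always with the saddle point and the minima on both sides as optimised at B3LYP-D3(BJ)/def2-SVP, comes to 16.3 kcal/mol at B3LYP-D3(BJ)/def2-SVP, 15.3 kcal/mol at B3LYP-D3(BJ)/def2-TZVP, 16.0 kcal/mol at ωB97X-D/def2-SVP and 14.6 kcal/mol at ωB97M-V/def2-TZVP. Taking the first comparison, set against B3LYP-D3(BJ)/def2-SVP, B3LYP-D3(BJ)/def2-TZVP//B3LYP-D3(BJ)/def2-SVP moves the barrier, counted from the reactant at its lowest located minimum, by 1.0 kcal/mol, which counts as about the same, both in electronic energy in the gas phase. For the second, set against B3LYP-D3(BJ)/def2-SVP, ωB97X-D/def2-SVP//B3LYP-D3(BJ)/def2-SVP moves the barrier, counted from the reactant at its lowest located minimum, by 0.3 kcal/mol, which counts as about the same, both in electronic energy in the gas phase.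

Solvent models come last. Going from the gas phase to a conductor-like polarizable continuum model of toluene at B3LYP-D3(BJ)/def2-SVP, in electronic energy, raises the barrier, counted from the reactant at its lowest located minimum, by 1.8 kcal/mol, and going from the gas phase to the SMD (solvation model based on density) continuum model of toluene at B3LYP-D3(BJ)/def2-SVP, in electronic energy, raises the barrier, counted from the reactant at its lowest located minimum, by 1.5 kcal/mol. Going from the gas phase to a conductor-like polarizable continuum model of acetonitrile at B3LYP-D3(BJ)/def2-SVP, in electronic energy, raises the barrier, counted from the reactant at its lowest located minimum, by 3.2 kcal/mol, and going from the gas phase to the SMD (solvation model based on density) continuum model of acetonitrile at B3LYP-D3(BJ)/def2-SVP, in electronic energy, raises the barrier, counted from the reactant at its lowest located minimum, by 3.6 kcal/mol.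

The step leads to `[BH2:3][O:4][CH2:2][C@H](C)c1ccc(Br)cc1`, where C2 bears the former H3. The path ends with a reaction energy in electronic energy between the minima at the two ends of the path at ωB97M-V/def2-TZVP//B3LYP-D3(BJ)/def2-SVP in the gas phase that comes to -38.7 kcal/mol. The calculation also has a reaction energy in electronic energy between the minima at the two ends of the path at B3LYP-D3(BJ)/def2-SVP in the gas phase that comes to -38.1 kcal/mol. Another figure is a reaction energy in electronic energy between the separate, relaxed molecules of the two sides at ωB97M-V/def2-TZVP//B3LYP-D3(BJ)/def2-SVP in the gas phase that comes to -38.9 kcal/mol. Concerning the energy of the whole step, the blind forecast of -38.0 kcal/mol for the reaction energy in electronic energy between the separate, relaxed molecules of the two sides at ωB97M-V/def2-TZVP//B3LYP-D3(BJ)/def2-SVP in the gas phase came out 0.9 kcal/mol too high, which counts as a hit.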